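Can you walk me through these two reactions, from the structures to the computed numbers?

Start with the drawings. The first reaction is `[H]/N=C/[C:6](=[O:2])[CH2:9][C:4]#C>>[H]/N=C/[C:6]([O:2][C:4]#C)=[CH2:9]`, and the second reaction is `C1C(N[CH:11]=[O:3])[CH2:7]1>>C1[C@H]2N[C@@H:11]([OH:3])[C@@H:7]12`.

Take the first reaction atom by atom. The reactant `[H]/N=C/[C:6](=[O:2])[CH2:9][C:4]#C` is an open chain with three groups along it. At one end stands an imine, a carbon doubly bonded to a nitrogen that carries a hydrogen. In the middle stands a ketone, with C6 as its carbonyl carbon and O2 as its oxygen. At the other end stands a terminal alkyne, whose inner carbon C4 is bonded to the methylene carbon C9. Read from the imine, the chain runs through the imine carbon, C6, C9 and C4, and then reaches the alkyne end. The C9-C4 bond breaks and the O2-C4 bond forms, which carries the alkyne from carbon to oxygen. In the same step C6-C9 rises to a double bond, and C6-O2 drops to a single bond. The reacting atoms form a ring of four atoms at the saddle point: C6, O2, C4 and C9. What stands at the end is `[H]/N=C/[C:6](=[CH2:9])[O:2][C:4]#C`. The ketone has gone, C9 is a methylene end doubly bonded to C6, and O2 now links C6 to C4 as an ether oxygen. C4 keeps its triple bond to the far alkyne carbon. The imine end stays as drawn, and every hydrogen stays on the atom that carries it at the start: on the imine nitrogen, the imine carbon, C9 and the far alkyne carbon.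

Each barrier is counted from the minimum at the reactant end of the path; all stand at ωB97M-V/def2-TZVP on geometries from B3LYP-D3(BJ)/def2-SVP in the gas phase. Zero-point and thermal terms come from a frequency calculation at B3LYP-D3(BJ)/def2-SVP, at 298.15 K. For the first reaction, in kcal/mol: 96.8 in electronic energy, 94.3 with zero-point energy, 93.9 as an enthalpy, 95.3 as a free energy (harmonic, 1 atm), 95.0 as a free energy (low modes after Grimme, 1 M).

How does the second reaction begin? It starts from `[O:3]=[CH:11]NC1C[CH2:7]1`, a formamide whose nitrogen carries a cyclopropane ring. The formyl group holds C11, doubly bonded to O3, with a hydrogen of its own on C11. The three-membered ring has one carbon bonded to nitrogen and two methylene carbons, and one of these is C7, which carries H7. Here a hydrogen moves: C7-H7 breaks and O3-H7 forms. In the same step C11-C7 forms, and O3-C11 drops to a single bond. The reacting atoms C7, H7, O3 and C11 form a ring of four atoms at the saddle point. The product `[OH:3][C@@H:11]1N[C@@H]2C[C@H:7]12` holds something absent at the start: a four-membered ring of nitrogen, C11, C7 and the ring carbon bonded to nitrogen. The new ring shares one edge with the three-membered ring, which stays whole, and the two form a fused pair. C11 now carries a hydroxyl group, made of O3 and the former H7, beside the nitrogen and its own hydrogen. The other hydrogens stay on their atoms, among them the one on nitrogen and the one on C11.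

For the second reaction, in kcal/mol: 97.5 in electronic energy, 93.6 with zero-point energy, 93.1 as an enthalpy, 94.6 as a free energy (harmonic, 1 atm), 94.5 as a free energy (low modes after Grimme, 1 M). A move of the standard state from 1 atm to 1 M changes neither free-energy barrier: one species goes in and one saddle point comes out in each reaction. The low modes' treatment after Grimme moves the first reaction's barrier by -0.3 and the second's by -0.1 kcal/mol in the last step, apart from the standard state.

Lay the two drawings next to each other. Each starts with a carbonyl group, and in each that carbon-oxygen double bond ends as a single bond. Each holds a bond from nitrogen to hydrogen, and in each that bond stays as drawn. In each, the carbonyl oxygen gains a new bond to an atom that started out bonded to carbon: the inner alkyne carbon in the first reaction, a hydrogen in the second reaction. The carbonyl carbons part ways. One ends in a carbon-carbon double bond to a methylene end, in a chain that stays open; the other gains a new bond to a ring carbon and ends inside a new ring. Put in terms of the atoms that change, in the second reaction a hydrogen is among the atoms whose bonds form or break, in the first reaction none is; both start from one molecule and end as one; the two are paired because their electronic barriers lie within 5.0 kcal/mol, their heavy atoms within three, they share no molecule and are not of one class.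

The two barriers lie within 1.0 kcal/mol of each other at both ends of the series, in electronic energy and in free energy (low modes after Grimme, 1 M). Zero-point energy changes the first reaction's barrier less the second's by +1.4, the step to enthalpy by +0.1, the step to free energy by -0.1 and the last step by -0.2 kcal/mol: +1.2 kcal/mol in all, from -0.7 kcal/mol in electronic energy to +0.5 kcal/mol in free energy (low modes after Grimme, 1 M); a plus raises the first reaction's barrier against the second's. No other step moves the gap as far as zero-point energy does; that step leads in 74 of every 100 pairs of this kind (a hydrogen at the changing bonds in one reaction alone; both from one molecule to one) chosen as this one is, computed alike, in which one step leads at all. Adding zero-point energy moves the second reaction's barrier by -3.9 and the first reaction's by -2.5 kcal/mol: the second reaction's step is the lower.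

In the second reaction, C7-H7 sits on the three-membered ring, at a methylene carbon beside the ring carbon that bears nitrogen.

Counted off the drawings, the first reaction has five bonds to hydrogen at its start and the second seven. The first reaction has five modes above 2,500 cm-1 in the reactant and five at the saddle point; the second has seven and six; in both the first count equals the number of bonds to hydrogen atoms; in the second reaction one bond to hydrogen breaks, C7-H7, and one such mode is missing at the saddle point; in the first reaction none breaks and none is missing. The first reaction's zero-point step has -0.1 from the modes above 2,500 cm-1 and -2.4 kcal/mol from all other modes together, the second's -4.6 and +0.7 kcal/mol: the part of the modes above 2,500 cm-1 is the lower in the second reaction. As in 79 of 100 pairs of this kind, the reaction with a hydrogen among the atoms whose bonds form or break has the lower zero-point step; this share is counted over all pairs of the kind, and asks only which zero-point step is the lower. In the second reaction one stretch of a bond to hydrogen, a mode above 2,500 cm-1, is there in the reactant and not at the saddle point: that of the bond that breaks; its zero-point energy comes off the barrier; all other modes together close again 3.1 kcal/mol of the gap of 4.5 kcal/mol that the modes above 2,500 cm-1 put between the two zero-point steps.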